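`CC(=O)O/[C:4]([C:5](C)=[O:2])=[C:1](\C)[CH3:7]`

The bond to be made is H7-O2 and the bond to be broken is H7-C7, in the reaction `CC(=O)O/[C:4]([C:5](C)=[O:2])=[C:1](\C)[CH3:7]>>CC(=O)O/[C:4](=[C:5](\C)[OH:2])[C:1](C)=[CH2:7]`. The step drawn here, read from left to right, is a [1,5] sigmatropic shift of hydrogen from a methyl group, cis to the carbonyl group, to the oxygen of an enone or enal, giving a dienol. On the left stands an open-chain enone: C5 carries the carbonyl oxygen O2 and a methyl group, and C5 is joined by a single bond to C4, which is drawn double to C1. C4 bears an acetoxy group through its ester oxygen. C1 bears two methyl groups, and one of them, C7, holds H7 among its three hydrogens. On the right stands the dienol, whose carbon chain runs C7, C1, C4, C5. C7 is a methylene end on C1, and O2 is a hydroxyl oxygen on C5 carrying H7. The connecting path between C7 and O2 runs through C1, C4 and C5. Along that path C7-C1 rises to a double bond and C1-C4 drops to a single bond. C4-C5 rises to a double bond and C5-O2 drops to a single bond. The drawing places O2 and C1 on the same side of the C4-C5 double bond, and the acetoxy oxygen on the same side as the methyl group of C5.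

Everything here is at B3LYP-D3(BJ)/def2-SVP in the gas phase, the geometries and harmonic frequencies too; throughout this class one molecule becomes another; both reaction energies are taken between the reactant and the product, each at its lowest located minimum, the reactant side's energy being taken off the product side's; free energies are for ideal gases at 298.15 K, each species at 1 atm. This step's reaction energy is 13.5 kcal/mol in electronic energy and 15.3 kcal/mol in free energy: a correction of +1.8 kcal/mol. The number of molecules stays the same, so translation and nearly all rotation carry over: the entropy term alone comes to +1.4 kcal/mol; beside the entropy term stands +0.4 kcal/mol of zero-point energy and thermal enthalpy. Taking every class together, over 14,077 computed steps in which one molecule becomes another, none larger than 26 non-hydrogen atoms, the middle one of the corrections is 0.0 kcal/mol; four in five stay between -1.7 kcal/mol and +2.8 kcal/mol; without a class to go by, the estimate is the electronic reaction energy itself, give or take 2.8 kcal/mol. +1.3 kcal/mol is the median correction of 153 counted steps of this one class; four in five of them lie from +0.9 kcal/mol to +1.9 kcal/mol; the step told here stands inside that range. The finer rule puts the reaction energy in free energy of a further step of the class at its electronic reaction energy plus 1.3 kcal/mol, margin 0.6 kcal/mol, that range's farthest reach from its median; both margins are on the correction between the two kinds of energy, neither on the level's own error. Worked on this step, the rule by the count of molecules keeps 13.5 kcal/mol; computed: 15.3 kcal/mol; 1.8 kcal/mol apart, inside the count's margin of 2.8 kcal/mol. With the class's median instead, 13.5 kcal/mol plus 1.3 kcal/mol makes 14.8 kcal/mol, 0.5 kcal/mol away from the computed 15.3 kcal/mol, inside the class's margin of 0.6 kcal/mol; here the class's rule comes nearer.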